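Let us take this one from the board: `COC(=O)[C:8]1=[C:2](c2ccccc2)[CH2:6][N:5]=[N:9][CH2:7]1>>COC(=O)[C:8]([C:2](c1ccccc1)=[CH2:6])=[CH2:7].[N:5]#[N:9]`. What stands on the left-hand ring? You count six ring atoms: C8, C2, C6, N5, N9 and C7. C8 carries the methyl ester group and C2 carries the phenyl ring, and these two carbons share a double bond. Next to C2 stands the methylene carbon C6, next to C8 stands the methylene carbon C7, and each of these methylene carbons is bonded to one nitrogen. The two nitrogens, N5 and N9, are joined by a double bond. So the ester group and the phenyl ring each stand one atom away from a carbon-nitrogen bond, and neither is attached to a carbon that holds a nitrogen.

What does the right-hand side ask of you? You find a diene and a nitrogen molecule there. Every carbon of the ring is still present, and each methylene carbon keeps its two hydrogens, so no hydrogen moves. No atom bears a formal charge on either side. What is gone is the ring itself. Two bonds must break to release the nitrogens: C6-N5 and C7-N9. N5 and N9 leave as one molecule, and the double bond between them becomes a triple bond.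

What happens to the two carbons left behind? Each becomes a methylene end: C6 is doubly bonded to C2, and C7 is doubly bonded to C8. C2-C8 drops to a single bond, and it links the two double bonds of the diene. The ester group stays on C8 and the phenyl ring stays on C2. All of these changes belong to one step, with one saddle point on the path. How high does it stand?

Each number in a solvent rests on single points at the gas-phase geometries, in electronic energy at B3LYP-D3(BJ)/def2-SVP, and is set against the gas phase; the barrier is counted from the minimum at the reactant end of the path; up to 0.5 kcal/mol counts as about the same. For this step the calculation finds a barrier of 10.3 kcal/mol in the gas phase. In acetonitrile the conductor-like model raises the barrier by 2.0 kcal/mol and SMD raises it by 2.9 kcal/mol. In toluene the conductor-like model raises the barrier by 1.1 kcal/mol and SMD raises it by 1.6 kcal/mol. Acetonitrile leaves the barrier 0.9 kcal/mol above where toluene leaves it, both in the conductor-like model. The charges are IAO charges. The labelled atoms are the four carbons C2, C6, C7 and C8 and the two nitrogens N5 and N9: C6-N5 breaks, C7-N9 breaks, C6-C2 rises to a double bond, C8-C7 rises to a double bond, N9-N5 rises to a triple bond, and C2-C8 drops to a single bond. At the transition state the labelled atoms bear about as much charge, signs aside, as at the reactant end of the path. Take 100 steps computed alike whose labelled atoms bear about as much charge, signs aside, at the transition state: acetonitrile in the conductor-like model lowers the barrier in 46 of them, leaves it about the same in 36 and raises it in 18; this step is among the 18 with the higher barrier; in SMD acetonitrile raises this step's barrier.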